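The forecaster saw the two drawn structures, the list of bonds that change, the level and the medium, and nothing that a calculation had produced. The reaction is `C=C1O/[C:9]1=[CH:3]/[CH2:8][OH:1]>>C=C1O[C:9]1([OH:1])[CH:3]=[CH2:8]`. In the reactant `C=C1O/[C:9]1=[CH:3]/[CH2:8][OH:1]` the hydroxyl oxygen O1 is bonded to the methylene carbon C8, which is joined through C3 to the ring carbon C9. C9 belongs to a three-membered ring made of two carbons and one oxygen, and the other ring carbon carries an exocyclic methylene group. In the product `[CH2:8]=[CH:3][C:9]1([OH:1])OC1=C` the hydroxyl group stands on C9, and a vinyl group made of C3 and C8 hangs from the same carbon. Between the two pictures C8-O1 breaks and C9-O1 forms. The bond C9-C3 drops to a single bond, and C8-C3 rises to a double bond. The reacting atoms O1, C8, C3 and C9 make up a ring of four at the transition state.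

The forecaster reasoned that the migrating oxygen would bridge the two carbons and be poorly bonded to both. It reasoned that a shift of one hydroxyl oxygen over three carbons should be intrinsically costly. The forecaster expected the product to be favoured, and it thought that this relief would offset only part of the cost. The barrier was therefore expected to be high. On geometry, the forecaster argued that the bridging arrangement would force near symmetry. It expected both carbon-oxygen distances to be stretched, with the breaking bond guessed a little shorter than the forming one. The transition state should, in the forecaster's view, be central.

The geometry of the saddle point comes before the energies. The calculation gives lengths of 2.16 Å for C8-O1 and 2.18 Å for C9-O1 at the transition state. For what follows on bonding, the charges are IAO charges and the bond orders are of Wiberg's kind, in the IAO basis, at B3LYP-D3(BJ)/def2-SVP on the data set's geometries. The two carbon-oxygen contacts appear as C8-O1 with a bond order of 0.41 at the transition state and C9-O1 with a bond order of 0.33. The carbon skeleton between them has C8-C3 with a bond order of 1.50 and C9-C3 with a bond order of 1.35. On how far each carbon-oxygen bond has changed: C8-O1 stands at 58% of its change in bond order, and C9-O1 stands at 31% of its change in bond order. For the pair as a whole, on average the two forming and breaking bonds stand at 45% of their change in bond order. The charges at the three atoms of the shift are a charge of -0.71 e on O1, a charge of 0.35 e on C9 and a charge of -0.11 e on C8.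

The question of height needs a convention: the level is B3LYP-D3/TZVP in the gas phase and the energies are given in electronic energy, unless something else is named; a barrier is counted from the reactant as the data set optimised it on its own. Bond orders and charges are ours, at B3LYP-D3(BJ)/def2-SVP on the geometries of the RGD1 data set; the energies are that set's own, at B3LYP-D3/TZVP; the set assigned the saddle point to this reaction with a trained classifier, and it reports no path followed from it at a DFT level. The data set lists this step in the opposite direction: the side told here as the reactant is the one that it lists as the product, and the barrier told here is counted from the data set's own energies of the saddle point and of that side. The calculation gives a barrier of 58.9 kcal/mol in electronic energy at B3LYP-D3/TZVP in the gas phase (above the reactant as the data set optimised it on its own). The balance between the two sides is a reaction energy in electronic energy at B3LYP-D3/TZVP in the gas phase (between the molecules of the two sides, each as the data set optimised it on its own) that comes to -17.0 kcal/mol. For the back reaction the calculation gives a reverse barrier in electronic energy at B3LYP-D3/TZVP in the gas phase (above the product as the data set optimised it on its own) that comes to 75.9 kcal/mol.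

The verdicts can now be set out item by item. On the height: the blind forecast of 45.0 kcal/mol for the barrier in electronic energy at B3LYP-D3/TZVP in the gas phase (above the reactant as the data set optimised it on its own) was 13.9 kcal/mol too low. On the breaking bond: the blind forecast of 1.95 Å for C8-O1 at the transition state was 0.21 Å too short. On the forming bond: the forecast of 2.05 Å for C9-O1 was 0.13 Å too short, which counts as a hit. On the place of the saddle point between the two sides: the blind forecast that the transition state would be central holds: the saddle point is central.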